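Note to self: read the groups off the drawing, `CN(C)[C:2]([O:6][CH2:4][C:7](c1ccco1)=[CH2:1])=[S:3]>>CN(C)[C:2](=[O:6])[S:3][CH2:1][C:7](c1ccco1)=[CH2:4]`. C2 carries the dimethylamino group and is doubly bonded to S3 and singly bonded to O6. O6 links C2 to the methylene carbon C4, and C4 is bonded to C7. C7 bears a furan ring, attached through the ring carbon next to the furan oxygen, and is doubly bonded to the terminal methylene carbon C1. As drawn, from left to right, this step is a concerted [3,3] rearrangement of an O-allylic thiono compound to the S-allylic thiolo compound. S3-C1 forms and O6-C4 breaks. C2-O6 rises to a double bond and S3-C2 drops to a single bond, which leaves C2 as a carbonyl carbon holding the dimethylamino group and S3. C4-C7 rises to a double bond and C7-C1 drops to a single bond: C4 is now the terminal methylene carbon, and C1 is a methylene carbon bonded to S3 and C7. At the saddle point the reacting atoms form a ring of six atoms, a chair. Geometries from B3LYP-D3(BJ)/def2-SVP; on them electronic energies in the gas phase, barriers from the reactant at its lowest located minimum. This step's barrier is 30.0 kcal/mol at B3LYP/def2-SVP and 29.0 kcal/mol at B3LYP-D3(BJ)/def2-SVP: it moves by -1.0 kcal/mol. That move has a median of -2.2 kcal/mol in its class (201 steps computed alike) and runs from -3.5 kcal/mol to -1.0 kcal/mol in eight of ten: this step lies at the upper edge of that span. For a next step of this class computed alike, add the class's median to its barrier at B3LYP/def2-SVP and allow 1.3 kcal/mol either way for the barrier at B3LYP-D3(BJ)/def2-SVP: it held in eight of ten or more of these steps. Two distances for this step: 1.0 kcal/mol between its barriers at B3LYP/def2-SVP and at B3LYP-D3(BJ)/def2-SVP as they stand, 1.2 kcal/mol once the median is added (27.8 kcal/mol): the latter is within the allowance; on this step the median added makes the miss larger, not smaller. This step is itself among the 201 steps counted.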